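The question is this: for the step `CC(C)[C:9](=[O:2])[CH:8]=[C:1]=[O:6].FC(F)(F)[CH:3]=[O:10]>>CC(C)[C:9]1=[CH:8][C:1](=[O:6])[O:10][C@H:3](C(F)(F)F)[O:2]1`, how high is the barrier, how long are the two forming bonds at the transition state, and what does that transition state look like?

The forecaster pictured the ketone oxygen O2 and the central ketene carbon C1 as the two ends of a four-atom component, with the carbon-oxygen double bond of the aldehyde as the two-atom partner. The step drawn here, read from left to right, is a [4+2] cycloaddition of an alpha-oxoketene with a carbonyl compound to a 1,3-dioxin-4-one. Partner A is `CC(C)[C:9](=[O:2])[CH:8]=[C:1]=[O:6]`, which bears C1, O2, O6, C8 and C9, and partner B is `[O:10]=[CH:3]C(F)(F)F`, which bears C3 and O10.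

The drawing gives the connections. In partner A, C1 bears O6 and is joined to C8, and C8 is joined to C9, which carries the isopropyl group and O2. In partner B, C3 carries the trifluoromethyl group and a hydrogen, and it is double-bonded to O10. Two bonds form, O2-C3 and C1-O10. The product is a six-membered ring with two ring oxygens. In that ring C3 stands between O2 and O10, and C1 keeps O6 as its carbonyl oxygen. C9-C8 rises to a double bond, while O2-C9, C8-C1 and C3-O10 each drop to a single bond.

The forecaster reasoned that C1 would be strongly electrophilic between its two cumulated double bonds and with the conjugated acyl group beside it. The lone pair of O10 should engage that carbon first. The forecaster reasoned that the trifluoromethyl group would make C3 a good acceptor for O2, and that it would dampen the donor ability of O10. The forecaster concluded that the two bonds should form unevenly, with C1-O10 fairly short and O2-C3 still long. The forecaster reasoned that alpha-oxoketenes would react readily with carbonyl partners, and that the electrophilic fluorinated aldehyde would complement this. The forecaster inferred a figure for the barrier above the complex from that. It concluded that a well-formed C1-O10, an incomplete O2-C3 and a strongly exothermic ring closure should give a central transition state.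

Now the calculation. The path runs in one stage. Energies are given in electronic energy at ωB97M-V/def2-TZVP//B3LYP-D3(BJ)/def2-SVP in the gas phase, unless something else is named, and a barrier is counted from the complex of the two partners. Over the whole step the calculation finds a reaction energy of -27.5 kcal/mol in electronic energy between the minima at the two ends of the path at ωB97M-V/def2-TZVP//B3LYP-D3(BJ)/def2-SVP in the gas phase. The climb to the transition state comes out as an 8.5 kcal/mol barrier in electronic energy above the complex of the two partners at ωB97M-V/def2-TZVP//B3LYP-D3(BJ)/def2-SVP in the gas phase. The blind forecast of 14.0 kcal/mol for the barrier in electronic energy above the complex of the two partners at ωB97M-V/def2-TZVP//B3LYP-D3(BJ)/def2-SVP in the gas phase came out 5.5 kcal/mol too high.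

The optimised transition state has O2-C3 at 2.01 Å at the transition state. The forecast of 2.25 Å for O2-C3 came out 0.24 Å too long. The second forming bond appears with C1-O10 at 2.15 Å. The forecast of 1.85 Å for C1-O10 came out 0.30 Å too short. For scale, the path ends with O2-C3 at 1.41 Å at the product end of the path and C1-O10 at 1.39 Å. The motion across the barrier is a mode with a single imaginary frequency of 174i cm-1. Of the stretching of the two forming bonds in the imaginary mode, C1-O10 makes up 66%.

What does it cost to bring the partners to this geometry? The electronic distortion energy of partner B at B3LYP-D3(BJ)/def2-SVP in the gas phase, 4.3 kcal/mol, is smaller than that of partner A, 9.8 kcal/mol. Against that stands an electronic interaction energy of -18.8 kcal/mol between the two distorted partners at the transition state at B3LYP-D3(BJ)/def2-SVP in the gas phase. Which frontier pair lies closer in energy? The computed orbitals include the HOMO of partner A at -7.0 eV at B3LYP-D3(BJ)/def2-SVP and the LUMO of partner B at -2.2 eV at B3LYP-D3(BJ)/def2-SVP. The gap from the HOMO of partner A to the LUMO of partner B at B3LYP-D3(BJ)/def2-SVP, 4.8 eV, is smaller than the gap from the HOMO of partner B to the LUMO of partner A at B3LYP-D3(BJ)/def2-SVP, 6.6 eV.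

The bond orders are of Wiberg's kind, in the IAO basis and the charges are IAO charges, at B3LYP-D3(BJ)/def2-SVP. How much charge has crossed between the partners? Partner A has given up 0.09 e of charge at the transition state, and partner B has taken up 0.09 e of charge at the transition state.

The three bonds drawn double in the reactants and single in the product come next, with a bond order of 1.59 for O2-C9 at the transition state, a bond order of 1.46 for C8-C1 and a bond order of 1.67 for C3-O10. C9-C8, drawn single in partner A, has a bond order of 1.21 for C9-C8. C1-O6, drawn double on both sides, has a bond order of 2.10 for C1-O6.

That leaves the two forming bonds, which show a bond order of 0.27 for O2-C3 and a bond order of 0.17 for C1-O10. O2-C3 has covered 26% of the way to its product bond order, and C1-O10 has covered 17% of the way to its product bond order. The pair comes with a synchronicity of 0.80 at the transition state. On average the two forming bonds stand at 21% of their change in bond order at the transition state. The blind forecast that the transition state would be central does not hold: this is an early transition state.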